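`C[N:3]=[C:5]=[N:4]c1ccc(F)cc1.[O:1]=[CH:6][OH:10]`

One group separates the two structures: the group on N4 is 4-fluorophenyl in `CN=C=Nc1ccc(F)cc1` and cyclopentyl in `CN=C=NC1CCCC1`. The methyl group on the other nitrogen stays, and each structure meets the same partner, `O=CO`. For the 4-fluorophenyl member the step is drawn as `C[N:3]=[C:5]=[N:4]c1ccc(F)cc1.[O:1]=[CH:6][OH:10]>>C/[N:3]=[C:5](/[NH:4]c1ccc(F)cc1)[O:1][CH:6]=[O:10]`.

Two bonds form, N4-H10 and C5-O1, and O10-H10 breaks. The changed group therefore stands on an atom that gains a bond, and C5 is next to that atom. What does the exchange of this group do to the barrier, and what does it do to each of these bonds?

The barrier comes with a convention: the level is ωB97M-V/def2-TZVP//B3LYP-D3(BJ)/def2-SVP in the gas phase, the energies are given in electronic energy and a barrier is counted from the complex of the two partners, unless something else is named. In the calculation, from the cyclopentyl member to the 4-fluorophenyl member the barrier in electronic energy above the complex of the two partners at ωB97M-V/def2-TZVP//B3LYP-D3(BJ)/def2-SVP in the gas phase goes up by 1.4 kcal/mol, from 15.8 kcal/mol to 17.2 kcal/mol.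

The bonds come next, at the saddle point of each member, and the bond orders are of Wiberg's kind, in the IAO basis, at B3LYP-D3(BJ)/def2-SVP. How far has N4-H10, the bond at the changed atom, come? The share of its change in bond order that N4-H10 has made at the transition state of the cyclopentyl member, 67%, is larger than that at the transition state of the 4-fluorophenyl member, 58%.

H10 has to leave O10 in the same step. How far has O10-H10 come? The share of its change in bond order that O10-H10 has made at the transition state of the 4-fluorophenyl member, 59%, is smaller than that at the transition state of the cyclopentyl member, 68%.

How do the two bonds to H10 stand against each other inside each member? O10-H10 and N4-H10 are about equally far along at the transition state of the cyclopentyl member, and O10-H10 and N4-H10 are about equally far along at the transition state of the 4-fluorophenyl member.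

That leaves C5-O1, the bond at the neighbouring carbon. Where does it stand in the cyclopentyl member? N4-H10 is further along than C5-O1 at the transition state of the cyclopentyl member, and O10-H10 is further along than C5-O1 at the transition state of the cyclopentyl member.

And in the 4-fluorophenyl member? N4-H10 is further along than C5-O1 at the transition state of the 4-fluorophenyl member, and at the transition state of the 4-fluorophenyl member, C5-O1 is less advanced than O10-H10.

How do the members compare across all three bonds? The two members are about the same in the mean share of their change in bond order that the three forming and breaking bonds have made and the share of its change in bond order that C5-O1 has made, all at the transition state.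

How evenly do the bonds change? The two saddle points come with a synchronicity of 0.72 at the transition state of the cyclopentyl member and a synchronicity of 0.77 at the transition state of the 4-fluorophenyl member.

Where on the path does the saddle point sit? The transition state is central in both members.

Where does the step end? The reaction energy in electronic energy between the minima at the two ends of the path at ωB97M-V/def2-TZVP//B3LYP-D3(BJ)/def2-SVP in the gas phase for the cyclopentyl member, -6.2 kcal/mol, is lower than that for the 4-fluorophenyl member, -4.8 kcal/mol.

And the same barrier with the method that gave the geometries? The calculation has a 14.3 kcal/mol barrier in electronic energy above the complex of the two partners at B3LYP-D3(BJ)/def2-SVP in the gas phase for the cyclopentyl member. Beside it stands a 15.4 kcal/mol barrier in electronic energy above the complex of the two partners at B3LYP-D3(BJ)/def2-SVP in the gas phase for the 4-fluorophenyl member.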